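What is the barrier of the step `FC(F)(F)/[CH:8]=[CH:4]/[CH:3]=[CH:6]/CCC[CH:1]=[CH2:2]>>FC(F)(F)[C@@H:8]1[CH2:2][C@@H:1]2CCC[C@@H:6]2[CH:3]=[CH:4]1` at each of several levels of theory, with the geometries held the same?

Two bonds have to be made, C6-C1 and C8-C2, and no pair of bonded atoms comes apart. In the same step C6-C3, C4-C8 and C1-C2 each drop to a single bond, and C3-C4 rises to a double bond. The chain of the reactant runs from the trifluoromethyl group on C8 along C4 and C3 to C6. Three methylene carbons then link C6 to C1, and C1 carries the terminal carbon C2. The drawn product has a six-membered ring bearing that group, fused to a five-membered ring. As drawn, from left to right, this step is an intramolecular Diels-Alder reaction. The ring fusion at the saddle point is cis.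

The saddle point and the minima on both sides were optimised at B3LYP-D3(BJ)/def2-SVP in the gas phase. Every other level in this answer is a single point on those structures. Three questions stand open. What does going from the geometry's own level to each other level do to the barrier? How high is the barrier at each of them? What does the reaction energy come to at each? The setting, unless another is named: electronic energy, B3LYP-D3(BJ)/def2-SVP, the gas phase, with a barrier measured from the reactant at its lowest located minimum.

The first comparison keeps the density functional of the optimisation and exchanges its basis set. Set against B3LYP-D3(BJ)/def2-SVP, B3LYP-D3(BJ)/6-31G(d)//B3LYP-D3(BJ)/def2-SVP moves the barrier, counted from the reactant at its lowest located minimum, by 0.2 kcal/mol: the two values count as about the same; both barriers are in electronic energy in the gas phase. Then come two levels that differ from each other in the basis set alone. Set against B3LYP-D3(BJ)/def2-SVP, M06-2X/6-311+G(d,p)//B3LYP-D3(BJ)/def2-SVP raises the barrier, counted from the reactant at its lowest located minimum, by 3.5 kcal/mol; both barriers are in electronic energy in the gas phase. Its partner carries the other basis set. Set against B3LYP-D3(BJ)/def2-SVP, M06-2X/6-31G(d)//B3LYP-D3(BJ)/def2-SVP raises the barrier, counted from the reactant at its lowest located minimum, by 1.7 kcal/mol; both barriers are in electronic energy in the gas phase. Two single points remain, each with a functional of its own. Set against B3LYP-D3(BJ)/def2-SVP, PBE0-D3(BJ)/def2-TZVP//B3LYP-D3(BJ)/def2-SVP moves the barrier, counted from the reactant at its lowest located minimum, by 0.7 kcal/mol: the two values count as about the same; both barriers are in electronic energy in the gas phase. The last of the five is this one. Set against B3LYP-D3(BJ)/def2-SVP, ωB97M-V/def2-TZVP//B3LYP-D3(BJ)/def2-SVP raises the barrier, counted from the reactant at its lowest located minimum, by 5.6 kcal/mol; both barriers are in electronic energy in the gas phase.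

With the shifts in hand, the barriers themselves come in the same order of levels, headed by the geometry's own. Level after level on the same structures (the saddle point and the minima on both sides, from B3LYP-D3(BJ)/def2-SVP), the barrier in electronic energy above the reactant at its lowest located minimum in the gas phase reads 21.1 kcal/mol at B3LYP-D3(BJ)/def2-SVP, 20.9 kcal/mol at B3LYP-D3(BJ)/6-31G(d), 24.6 kcal/mol at M06-2X/6-311+G(d,p), 22.8 kcal/mol at M06-2X/6-31G(d), 21.8 kcal/mol at PBE0-D3(BJ)/def2-TZVP and 26.7 kcal/mol at ωB97M-V/def2-TZVP.

There remains the energy of the whole step, from the open chain to the fused rings, again level by level and in the same order. The drawn closure of both rings comes with a reaction energy of -36.3 kcal/mol at B3LYP-D3(BJ)/def2-SVP in the gas phase, in electronic energy, between the reactant and the product, each at its lowest located minimum. The first single point gives a reaction energy of -36.1 kcal/mol at B3LYP-D3(BJ)/6-31G(d)//B3LYP-D3(BJ)/def2-SVP in the gas phase, in electronic energy, between the reactant and the product, each at its lowest located minimum. Next comes a reaction energy of -38.6 kcal/mol at M06-2X/6-311+G(d,p)//B3LYP-D3(BJ)/def2-SVP in the gas phase, in electronic energy, between the reactant and the product, each at its lowest located minimum, and its partner with the other basis set gives a reaction energy of -42.7 kcal/mol at M06-2X/6-31G(d)//B3LYP-D3(BJ)/def2-SVP in the gas phase, in electronic energy, between the reactant and the product, each at its lowest located minimum. The two remaining levels give a reaction energy of -41.0 kcal/mol at PBE0-D3(BJ)/def2-TZVP//B3LYP-D3(BJ)/def2-SVP in the gas phase, in electronic energy, between the reactant and the product, each at its lowest located minimum and a reaction energy of -39.5 kcal/mol at ωB97M-V/def2-TZVP//B3LYP-D3(BJ)/def2-SVP in the gas phase, in electronic energy, between the reactant and the product, each at its lowest located minimum.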